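The ethyl member: `CC[N+:1](=[CH2:3])[O-:5].[CH:8]#[CH:6]>>CC[N:1]1[CH2:3][CH:8]=[CH:6][O:5]1`. The (methoxycarbonyl)methyl member: `COC(=O)C[N+:1](=[CH2:3])[O-:5].[CH:8]#[CH:6]>>COC(=O)C[N:1]1[CH2:3][CH:8]=[CH:6][O:5]1`. Each of the two reactions drawn here, read from left to right, is a 1,3-dipolar cycloaddition of a nitrone to an alkyne.

One change separates the two: the group on N1. The ethyl member has a plain ethyl group there; in the (methoxycarbonyl)methyl member a methylene carbon on N1 carries a methyl ester. Reading the left side of both: the nitrone has N1 double-bonded to the methylene carbon C3 and single-bonded to O5, with a formal plus on N1 and a formal minus on O5. Its partner in both is ethyne, C8 triple-bonded to C6, one hydrogen on each carbon. Two bonds form, C3-C8 and O5-C6, so the methylene end of the nitrone ties to one alkyne carbon and the oxygen end to the other. C3-N1 drops to a single bond, and C8-C6 is drawn double on the right. Note the position of the varied group: N1 forms no new bond of its own, but it gives up its double bond to C3, and it stands directly next to both C3 and O5, the nitrone atoms that take on new partners. The products are neutral five-membered rings running N1, C3, C8, C6, O5, in which N1 and O5 stay bonded, with the ethyl or (methoxycarbonyl)methyl group still on N1.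

A gap is called only where it is larger than 1.0 kcal/mol; the geometries come from B3LYP-D3(BJ)/def2-SVP for both levels; the barriers are given in electronic energy, in the gas phase; both members' barriers are counted from the separated molecules. At B3LYP/def2-SVP one finds a barrier of 13.7 kcal/mol for the ethyl member and of 12.5 kcal/mol for the (methoxycarbonyl)methyl member; the (methoxycarbonyl)methyl member's is the lower by 1.2 kcal/mol. At B3LYP-D3(BJ)/def2-SVP the calculation gives 8.6 kcal/mol for the ethyl member and 6.1 kcal/mol for the (methoxycarbonyl)methyl member; between the two lies a gap of 2.5 kcal/mol, the (methoxycarbonyl)methyl member being the lower. Going from B3LYP/def2-SVP to B3LYP-D3(BJ)/def2-SVP, the barrier of the ethyl member moves by -5.1 kcal/mol, that of the (methoxycarbonyl)methyl member by -6.4 kcal/mol; taken as the (methoxycarbonyl)methyl member's barrier less the ethyl member's, the gap is -1.2 kcal/mol at B3LYP/def2-SVP and -2.5 kcal/mol at B3LYP-D3(BJ)/def2-SVP, a move of 1.3 kcal/mol. For the 438 pairs counted in this class, which 420 reactions make up, by size, the median move is 7.5 kcal/mol for a barrier and 0.6 kcal/mol for a gap, and eight gaps of ten move by 1.2 kcal/mol or less; where the gap is called at B3LYP/def2-SVP, in 279 pairs, the order holds at B3LYP-D3(BJ)/def2-SVP in 239, turns in 2 and is too close to call in 38; this pair is one of those counted. Where a further pair of the class comes in, take the gap at B3LYP/def2-SVP as the estimate of the gap at B3LYP-D3(BJ)/def2-SVP, usually to within 1.2 kcal/mol; the barriers themselves move at least twice as far: 7.5 kcal/mol in the median against 0.6 kcal/mol; these numbers leave aside how near either level comes to the truth. Worked on this pair: a move of 1.3 kcal/mol, beyond the allowance of 1.2 kcal/mol; the pair's order holds: the (methoxycarbonyl)methyl member has the lower barrier at B3LYP/def2-SVP and at B3LYP-D3(BJ)/def2-SVP.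

How often such an estimate holds was counted on some computed cases of the class; for further cases it may hold less often.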